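`COC[C:9]1=[CH:3][CH:1]=[CH:4][C@H:5]1[SiH3:7]`

Two bonds are on my list: Si7-C9 has to form and Si7-C5 has to break, in `COC[C:9]1=[CH:3][CH:1]=[CH:4][C@H:5]1[SiH3:7]>>COC[C@:9]1([SiH3:7])[CH:3]=[CH:1][CH:4]=[CH:5]1`. I read the ring next. It has five carbons: C9, C3, C1, C4 and C5. C5 carries the silyl group and one hydrogen. C9 carries the methoxymethyl group and stands right beside C5 in the ring. So the silicon travels to the neighbouring ring carbon.

The double bonds have to answer to that. On the left they are C9-C3 and C1-C4. On the right they are C3-C1 and C5-C4. So C9-C3 drops to a single bond, C1-C4 drops to a single bond, C3-C1 rises to a double bond and C5-C4 rises to a double bond. C9 ends up holding both groups, and C5 keeps its hydrogen.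

As drawn, from left to right, this step is a [1,5]-sigmatropic shift of a silyl group around a cyclopentadiene ring.

Now I want energies, and I ask three things. How high is the barrier? How far apart do reactant and product lie? How much do these numbers differ from one level to the next?

I fix the structures now. The saddle point and the minima on both sides were optimised at B3LYP-D3(BJ)/def2-SVP, and I keep those geometries throughout. Every other level is a single point on them.

Unless something else is named, barriers are counted from the reactant at its lowest located minimum and given in electronic energy, in the gas phase, at B3LYP-D3(BJ)/def2-SVP.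

I start with the level of the geometries. The calculation gives a barrier of 13.9 kcal/mol in electronic energy above the reactant at its lowest located minimum at B3LYP-D3(BJ)/def2-SVP in the gas phase. For the two ends I note a reaction energy that comes to 3.0 kcal/mol in electronic energy between the reactant and the product, each at its lowest located minimum at B3LYP-D3(BJ)/def2-SVP in the gas phase.

Next I take the dispersion term away, and that leaves B3LYP/def2-SVP. This single point has a barrier of 13.5 kcal/mol in electronic energy above the reactant at its lowest located minimum at B3LYP/def2-SVP//B3LYP-D3(BJ)/def2-SVP in the gas phase. For the two ends I write down a reaction energy that comes to 2.4 kcal/mol in electronic energy between the reactant and the product, each at its lowest located minimum at B3LYP/def2-SVP//B3LYP-D3(BJ)/def2-SVP in the gas phase. At B3LYP-D3(BJ)/def2-SVP, in electronic energy, the D3(BJ) dispersion term moves the barrier, counted from the reactant at its lowest located minimum, by 0.4 kcal/mol: the two values count as about the same.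

I turn to M06-2X/def2-TZVP now. Same geometries, new single points. Here the step has a barrier of 11.2 kcal/mol in electronic energy above the reactant at its lowest located minimum at M06-2X/def2-TZVP//B3LYP-D3(BJ)/def2-SVP in the gas phase. The two ends come with a reaction energy that comes to 2.3 kcal/mol in electronic energy between the reactant and the product, each at its lowest located minimum at M06-2X/def2-TZVP//B3LYP-D3(BJ)/def2-SVP in the gas phase. Going from B3LYP-D3(BJ)/def2-SVP to M06-2X/def2-TZVP//B3LYP-D3(BJ)/def2-SVP, in electronic energy in the gas phase, lowers the barrier, counted from the reactant at its lowest located minimum, by 2.7 kcal/mol.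

One level remains, PBE0-D3(BJ)/def2-TZVP. The same saddle point now carries a barrier of 10.9 kcal/mol in electronic energy above the reactant at its lowest located minimum at PBE0-D3(BJ)/def2-TZVP//B3LYP-D3(BJ)/def2-SVP in the gas phase. The two ends come with a reaction energy that comes to 2.5 kcal/mol in electronic energy between the reactant and the product, each at its lowest located minimum at PBE0-D3(BJ)/def2-TZVP//B3LYP-D3(BJ)/def2-SVP in the gas phase. Going from B3LYP-D3(BJ)/def2-SVP to PBE0-D3(BJ)/def2-TZVP//B3LYP-D3(BJ)/def2-SVP, in electronic energy in the gas phase, lowers the barrier, counted from the reactant at its lowest located minimum, by 3.0 kcal/mol.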